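A: Start with what the forecaster could see. It had the two drawn structures, `N/[N:9]=[C:7](\N)[C:6](=[O:5])[NH:1]N` going to `NNN(N)C(N)=C=O`, the list of bonds that change, and the level and medium of the calculation. It had no energy, no length and no bond order.

B: And what do the drawings alone say?

A: N1 is the hydrazide nitrogen on the carbonyl carbon C6. C6 carries O5 and is joined to C7, and C7 is doubly bonded to N9. In the product N1 sits on N9, and C6 is the middle atom of a ketene. N1-C6 breaks. N1-N9 forms. The reacting atoms N1, C6, C7 and N9 close a ring of four atoms at the saddle point.

B: How did the forecaster get from there to a barrier?

A: The forecaster reasoned that a shift of a nitrogen group across a four-centre arrangement should be electronically disfavoured. It expected the cost to lie beyond that of a bond rotation or a proton transfer. The forecaster thought that the second nitrogen on N1 could help the attack on N9 through its lone pair.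

B: And the look of the saddle point?

A: The forecaster argued that the product should be costly, with two nitrogen neighbours gathered at N9 and the amide-type stabilisation of N1 gone. It reasoned that such a step through a constrained ring would have a late transition state. It expected N1-C6 to be substantially stretched there, and it expected N1-N9 to be on its way to a bond.

B: Then geometry to begin with. Where does the new contact stand?

A: The optimised saddle point has N1-N9 at 1.77 Å at the transition state, against N1-N9 at 1.41 Å at the product end of the path. The blind forecast of 1.80 Å for N1-N9 at the transition state came out 0.03 Å too long, which counts as a hit.

B: And the bond being given up?

A: It starts with N1-C6 at 1.35 Å at the reactant end of the path, and the calculation finds N1-C6 at 1.59 Å at the transition state. For this distance, the forecast of 2.00 Å for N1-C6 came out 0.41 Å too long.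

B: Lengths are one gauge. What do the bond orders add?

A: A convention is needed here: by bond order is meant the Wiberg bond order in the IAO basis, by charge the IAO charge, at B3LYP-D3(BJ)/def2-SVP. The saddle point shows an N1-N9 bond order of 0.63 at the transition state and an N1-C6 bond order of 0.72.

B: How far along is that in terms of progress?

A: N1-N9 has covered 63% of the way to its product bond order, and N1-C6 has covered 43% of the way to its product bond order. As a single figure, the two forming and breaking bonds have made 53% of their change in bond order on average.

B: Where does that place the saddle point on the path?

A: The blind forecast that the transition state would be late does not hold: the saddle point is central. As for the course, the path runs in one stage.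

B: What about the frame left behind?

A: The computed structure carries a C6-C7 bond order of 1.42 at the transition state and a C6-O5 bond order of 1.64. Next to them stands a C7-N9 bond order of 0.99.

B: Do the charges on the two nitrogens move?

A: The migrating nitrogen has -0.22 e on N1 at the reactant end of the path and -0.07 e on N1 at the transition state. Its new partner has -0.25 e on N9 at the reactant end of the path and -0.12 e on N9 at the transition state.

B: Now the energies. On what footing?

A: The convention is this: unless something else is named, an energy here is an electronic energy at ωB97M-V/def2-TZVP on geometries from B3LYP-D3(BJ)/def2-SVP in the gas phase, and a barrier is counted from the minimum at the reactant end of the path. The two ends of the path are separated by a reaction energy of 69.1 kcal/mol in electronic energy between the minima at the two ends of the path at ωB97M-V/def2-TZVP//B3LYP-D3(BJ)/def2-SVP in the gas phase.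

B: And how high is the climb itself?

A: The computed path has an 85.2 kcal/mol barrier in electronic energy above the minimum at the reactant end of the path at ωB97M-V/def2-TZVP//B3LYP-D3(BJ)/def2-SVP in the gas phase. On that height, the blind forecast of 52.0 kcal/mol for the barrier in electronic energy above the minimum at the reactant end of the path at ωB97M-V/def2-TZVP//B3LYP-D3(BJ)/def2-SVP in the gas phase came out 33.2 kcal/mol too low.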